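`c1c[cH:8][nH:6]c1`

The bonds change within a ring of three atoms at the saddle point: the nitrogen N6, the neighbouring ring carbon C8, and the hydrogen H8 that passes between them. In the reactant `c1c[cH:8][nH:6]c1` H8 is bonded to C8, and N6 already carries one hydrogen of its own. In the product `C1=C[NH2+:6][C-:8]=C1` the former H8 is bonded to N6. The step therefore needs two events that can be read directly from the drawn structures: C8-H8 breaks and N6-H8 forms. No other atom changes its partners, and the five-membered ring of heavy atoms stays closed throughout. As drawn, the product has a nitrogen with two hydrogens and a positive formal charge, next to a carbon with no hydrogen and a negative formal charge, while the reactant is drawn with no formal charges at all.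

The saddle point and the minima on both sides of it were optimised at B3LYP-D3(BJ)/def2-SVP in the gas phase; each other level enters as a single point on those same geometries. Several questions are then open. How high is the barrier for moving H8 between two directly bonded atoms? What does each level give for it, and what does the product end of the path cost? By how much does the number move when the level changes?

A convention comes before any energy: unless something else is named, an energy here is an electronic energy at B3LYP-D3(BJ)/def2-SVP in the gas phase, and a barrier is counted from the minimum at the reactant end of the path. For the climb to the saddle point, on the geometries optimised at B3LYP-D3(BJ)/def2-SVP, the saddle point's and those of the minima on both sides, the barrier in electronic energy above the minimum at the reactant end of the path in the gas phase comes to 92.6 kcal/mol at B3LYP/def2-SVP, 90.2 kcal/mol at M06-2X/def2-TZVP and 92.3 kcal/mol at B3LYP-D3(BJ)/def2-SVP.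

The reaction energies are taken in the same order of levels. Leaving out the dispersion term, the calculation gives a reaction energy of 81.9 kcal/mol in electronic energy between the minima at the two ends of the path at B3LYP/def2-SVP//B3LYP-D3(BJ)/def2-SVP in the gas phase. The geometry's own level gives a reaction energy of 81.5 kcal/mol in electronic energy between the minima at the two ends of the path at B3LYP-D3(BJ)/def2-SVP in the gas phase. With the other functional and basis set the calculation gives a reaction energy of 78.4 kcal/mol in electronic energy between the minima at the two ends of the path at M06-2X/def2-TZVP//B3LYP-D3(BJ)/def2-SVP in the gas phase.

The shifts of the barrier remain. As for the dispersion term, at B3LYP-D3(BJ)/def2-SVP, in electronic energy, the D3(BJ) dispersion term moves the barrier, counted from the minimum at the reactant end of the path, by 0.3 kcal/mol, which counts as about the same. As for the change of functional and basis set, going from B3LYP-D3(BJ)/def2-SVP to M06-2X/def2-TZVP//B3LYP-D3(BJ)/def2-SVP, in electronic energy in the gas phase, lowers the barrier, counted from the minimum at the reactant end of the path, by 2.1 kcal/mol.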